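`Fc1ccc([C:10](=[CH:1]/[CH:8]=[CH2:9])/[CH:3]=[CH:2]\[CH3:11])cc1`

Start with what sits around the reacting atoms in `C=C/C=C(\C=C/C)c1ccc(F)cc1`. C10 carries the fluorophenyl ring, with the fluorine para to the chain. C10 is doubly bonded to C1 and singly bonded to C3. C1 bears a vinyl group, whose two carbons are C8 and C9. C3 is doubly bonded to C2, and C2 carries the methyl carbon C11. H11 is one of the three hydrogens on that methyl. Read along the chain, this is a triene running from C9 to C2, with the aryl ring on C10 and the methyl at the C2 end.

Two routes leave this one structure, and both break H11-C11. What separates them is where the hydrogen lands. On the one-five hydrogen shift to E-alkene path, H11-C1 forms. C11-C2 and C3-C10 rise to double bonds, while C2-C3 and C10-C1 drop to single bonds. That gives `[CH2:11]=[CH:2]/[CH:3]=[C:10](\[CH2:1]C=C)c1ccc(F)cc1`, where C1 has become a saturated carbon between C10 and the vinyl group. On the one-seven hydrogen shift to EZ-alkenes path, H11-C9 forms. C11-C2, C3-C10 and C1-C8 rise to double bonds, while C2-C3, C10-C1 and C8-C9 drop to single bonds. Written out, the result is `C=C/C=C(\C=C/C)c1ccc(F)cc1`, the same structure as the reactant, with C9 as the new methyl carbon and C11 as the new methylene end.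

From the structures alone, the forecaster expected a clear difference between the two routes. The forecaster reasoned that the shift onto C1 should be hard going. It reasoned that the hydrogen would have to bridge two carbons in a tight arrangement, and that the diene would give up much of its conjugation at the saddle point. The forecaster thought that the shift onto C9 would reach both ends with less angular distortion, and that the extra conjugation would help its transition state. It argued that the aryl group on C10 would stay conjugated with the whole chain along that route. Then it argued that the route to C1 would cut the chain in two and would gain little from the fluorine-bearing ring. The forecaster expected that the shift onto C9 would have the lower barrier, and it guessed a figure for the gap.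

Energies are given in electronic energy at ωB97M-V/def2-TZVP//B3LYP-D3(BJ)/def2-SVP in the gas phase, unless something else is named, and a barrier is counted from the reactant at its lowest located minimum. The blind forecast that the one-seven hydrogen shift to EZ-alkenes path would have the lower barrier holds: the barrier in electronic energy above the reactant at its lowest located minimum at ωB97M-V/def2-TZVP//B3LYP-D3(BJ)/def2-SVP in the gas phase on the one-five hydrogen shift to E-alkene path, 40.3 kcal/mol, is higher than that on the one-seven hydrogen shift to EZ-alkenes path, 27.1 kcal/mol. Turning to the size of the difference, the blind forecast of 8.0 kcal/mol for the gap by which the one-seven hydrogen shift to EZ-alkenes path would lie below the other, both barriers taken in electronic energy above the reactant at its lowest located minimum at ωB97M-V/def2-TZVP//B3LYP-D3(BJ)/def2-SVP in the gas phase, came out 5.2 kcal/mol too small.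

Now the saddle points themselves, one route at a time. Progress along each bond is read from bond orders, and the bond orders are of Wiberg's kind, in the IAO basis, at B3LYP-D3(BJ)/def2-SVP. Take the shift onto C1. H11-C1 has covered 47% of the way to its product bond order at the transition state of the one-five hydrogen shift to E-alkene path. At the transition state of the one-five hydrogen shift to E-alkene path, H11-C11 and H11-C1 are about equally far along. Next comes the route where the hydrogen lands on C9. H11-C9 has covered 48% of the way to its product bond order at the transition state of the one-seven hydrogen shift to EZ-alkenes path, and at the transition state of the one-seven hydrogen shift to EZ-alkenes path, H11-C11 and H11-C9 are about equally far along. As for where each saddle point sits along its path, the transition state is central in both paths. Set next to each other, the two paths are about the same in the mean share of their change in bond order that the two forming and breaking bonds have made, the share of its change in bond order that H11-C11 has made and the synchronicity, all at the transition state.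

The drawn products do differ. One route leaves a saturated carbon at C1, and the other leaves a triene again. Now for the energy between the two sides of each reaction. The reaction energy in electronic energy between the separate, relaxed molecules of the two sides at ωB97M-V/def2-TZVP//B3LYP-D3(BJ)/def2-SVP in the gas phase on the one-seven hydrogen shift to EZ-alkenes path, 0.0 kcal/mol, is lower than that on the one-five hydrogen shift to E-alkene path, 4.1 kcal/mol.

Back to the saddle points and the gap between the routes: the barrier in electronic energy above the reactant at its lowest located minimum at ωB97M-V/def2-TZVP//B3LYP-D3(BJ)/def2-SVP in the gas phase of the one-five hydrogen shift to E-alkene path lies 13.2 kcal/mol above that of the one-seven hydrogen shift to EZ-alkenes path. The one-seven hydrogen shift to EZ-alkenes path is favoured over the one-five hydrogen shift to E-alkene path, of the paths computed. There is one further pair of barriers to set down. The barrier in electronic energy above the reactant at its lowest located minimum at B3LYP-D3(BJ)/def2-SVP in the gas phase on the one-seven hydrogen shift to EZ-alkenes path, 20.7 kcal/mol, is lower than that on the one-five hydrogen shift to E-alkene path, 37.3 kcal/mol.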